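`C[N+:8](C)([O-:5])[CH2:3][C:6]#[C:9]C1CCCC1>>C[N:8](C)[O:5][C:9](C1CCCC1)=[C:6]=[CH2:3]`

`C[N+:8](C)([O-:5])[CH2:3][C:6]#[C:9]c1cccc(Cl)c1>>C[N:8](C)[O:5][C:9](c1cccc(Cl)c1)=[C:6]=[CH2:3]`

The two reactions drawn here belong to one class: read from left to right, each is a [2,3] shift of propargylamine N-oxides to O-allenyl hydroxylamines.

The cyclopentyl member and the 3-chlorophenyl member differ in one group, the one on C9. The cyclopentyl group is a saturated ring of five carbons. The 3-chlorophenyl group is a benzene ring with a chlorine meta to the point of attachment. The rest of the two starting molecules is the same. Each is an amine N-oxide: N8 carries a positive formal charge, two methyl groups and the negatively charged O5, and its fourth bond goes to the methylene carbon C3. From C3 the chain runs to C6, and C6 is joined to C9 by a triple bond.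

The bond changes are also the same in both reactions. C9-O5 forms and C3-N8 breaks. C9-C6 drops to a double bond, and C6-C3 rises to a double bond. The changed group therefore sits directly on C9, an atom that gains a bond. Each product is an O-allenyl hydroxylamine: O5 links the dimethylamino nitrogen N8 to C9, and C9, C6 and C3 make up the allene, with a methylene end at C3.

The geometries come from the gas phase for both media; all barriers here are electronic energies from one level, B3LYP-D3(BJ)/def2-SVP; gaps of 1.0 kcal/mol or less are left uncalled; either member's barrier starts from the reactant at its lowest located minimum.

In the gas phase, the cyclopentyl member has a barrier of 13.1 kcal/mol and the 3-chlorophenyl member one of 12.2 kcal/mol; at 0.9 kcal/mol apart the two are too close to call.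

In a conductor-like polarizable continuum model of acetonitrile the barrier is 17.7 kcal/mol for the cyclopentyl member and 16.4 kcal/mol for the 3-chlorophenyl member, a gap of 1.3 kcal/mol with the 3-chlorophenyl member as the lower.

Set against the gas phase, the conductor-like model of acetonitrile moves the cyclopentyl member's barrier by +4.6 kcal/mol and the 3-chlorophenyl member's by +4.2 kcal/mol; the 3-chlorophenyl member's barrier less the cyclopentyl member's makes a gap of -0.9 kcal/mol before the change and of -1.3 kcal/mol after, a move of 0.4 kcal/mol.

Taking the counted pairs of the class together, 46 pairs of 36 reactions, a single barrier moves by a median of 2.7 kcal/mol, the gap of a pair by a median of 0.4 kcal/mol, signs left aside; eight of ten gaps stay within 0.7 kcal/mol; of the 18 pairs whose gap is called in the gas phase, the order in the conductor-like model of acetonitrile is the same in 14, the reverse in none and too close to call in 4; this pair is among those counted.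

With a further pair of the class in view, the gap in the conductor-like model of acetonitrile is usually found within 0.7 kcal/mol of the gap in the gas phase; a single barrier is another matter: its median move, 2.7 kcal/mol, is at least twice the gap's, 0.4 kcal/mol; the 0.7 kcal/mol comes from the spread of the gaps' moves and says nothing of the error of the continuum model.

Here the gap moves by 0.4 kcal/mol, which is within the allowance of 0.7 kcal/mol; too close to call in the gas phase, the pair's order is called in the conductor-like model of acetonitrile: the 3-chlorophenyl member has the lower barrier.

How often such an estimate holds was counted on some computed cases of the class; for further cases it may hold less often.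

B3LYP-D3(BJ)/def2-SVP puts the gas-phase barriers too low: on the same geometries ωB97M-V/def2-TZVP gives 22.5 kcal/mol for the cyclopentyl member and 21.7 kcal/mol for the 3-chlorophenyl member.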